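The bonds that have to be made and broken are read from the atom labels of the reaction as drawn: `COC(OC)[C@@:2]1(C)[CH2:4][O:8][C:1]1=O>>COC(OC)[C:2](C)=[CH2:4].O=[C:1]=[O:8]`. As drawn, from left to right, this step is a loss of carbon dioxide from a beta-lactone ([2+2] cycloreversion to an alkene).

C2-C1 and C4-O8 are the two bonds that break. C2-C4 and O8-C1 are present on the left, each as a single bond, and each rises to a double bond on the right. No bond joins atoms that were unbonded on the left. The reactant `COC(OC)[C@@:2]1(C)[CH2:4][O:8][C:1]1=O` is a single neutral molecule built on a ring of four atoms, C2, C4, O8 and C1, closed in that order. The two bonds that break lie opposite each other in this ring, and the other two ring bonds also lie opposite each other. C1 is a carbonyl carbon: beyond its ring bonds to C2 and O8, it bears a doubly bonded oxygen outside the ring. O8 is the ring oxygen, bonded to C1 and C4 alone. C4 is a methylene carbon with two hydrogens. C2 bears no hydrogen: beyond C1 and C4 it carries a methyl group and a dimethoxymethyl group, whose central carbon holds one hydrogen and two methoxy groups. These four substituents differ, and C2 is drawn as a stereocentre with a defined configuration. The methyl group, the dimethoxymethyl group and the hydrogens on C4 appear on the right as they stand on the left. The right side holds two neutral molecules. In `[CH2:4]=[C:2](C)C(OC)OC` the new double bond is C2-C4: C4 is now a terminal methylene end, and C2, with three substituents, is no longer a stereocentre. `O=[C:1]=[O:8]` is carbon dioxide, in which C1 bears two doubly bonded oxygens, O8 and the former carbonyl oxygen.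

Both barriers count from the reactant at its lowest located minimum, at B3LYP-D3(BJ)/def2-SVP, with geometries and harmonic frequencies of that level, as an ideal gas at 298.15 K and 1 atm; in this class one molecule passes through the saddle point. A Gibbs free energy of activation adds to the electronic barrier the changes in zero-point energy, thermal enthalpy and, times minus the temperature, entropy. In electronic energy 38.7 kcal/mol, in free energy 35.7 kcal/mol: this reaction's correction comes to -3.0 kcal/mol. The entropy term alone comes to -0.6 kcal/mol: a single molecule keeps its translation and nearly all its rotation on the way to the saddle point. 170 reactions counted for the class: a median correction of -2.9 kcal/mol, four in five between -3.4 kcal/mol and -2.3 kcal/mol; here it lies inside that range. Taking 2.9 kcal/mol off the electronic barrier of each of these reactions gave the one in free energy to within 0.6 kcal/mol in at least four cases in five: the margin to keep. Here: 35.8 kcal/mol with the median correction, 35.7 kcal/mol by the calculation: 0.1 kcal/mol apart, inside the margin.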